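The 4-fluorophenyl member: `C[SiH2:2][CH2:4]/[CH:1]=[CH:3]/c1ccc(F)cc1>>C[SiH2:2][C@H:3](c1ccc(F)cc1)[CH:1]=[CH2:4]`. The cyclopentyl member: `C[SiH2:2][CH2:4]/[CH:1]=[CH:3]/C1CCCC1>>C[SiH2:2][C@@H:3](C1CCCC1)[CH:1]=[CH2:4]`. The two reactions drawn here belong to one class: read from left to right, each is a 1,3-silyl shift of an allylsilane.

One group is changed between the two drawings, the group on C3: the 4-fluorophenyl member has a 4-fluorophenyl group there, the cyclopentyl member a cyclopentyl group. The first is a benzene ring with fluorine opposite its point of attachment; the second is a saturated ring of five carbons. Everything else in the two reactants is the same. Each reactant is an allylsilane: Si2 carries a methyl group and two hydrogens and is bonded to the methylene carbon C4; C4 is bonded to C1, and C1 is double-bonded to C3. In both reactions Si2-C3 forms and Si2-C4 breaks, so silicon ends up at the other end of the allyl unit. C1-C3 drops to a single bond and C4-C1 rises to a double bond. The changed group stands directly on C3, an atom that gains a bond. In each product, C3 bears silicon, hydrogen, the changed group and a vinyl group made of C1 and C4. C3 is a stereocentre there, drawn with a defined configuration.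

A gap is called only where it is larger than 1.0 kcal/mol; one set of geometries, from B3LYP-D3(BJ)/def2-SVP, serves both kinds of energy, and the harmonic frequencies come from there too; all barriers here come from one level, B3LYP-D3(BJ)/def2-SVP, in the gas phase; both members' barriers are counted from the reactant at its lowest located minimum; a free energy here means 298.15 K and an ideal gas at 1 atm for every molecule. In electronic energy the calculation gives 47.9 kcal/mol for the 4-fluorophenyl member and 49.9 kcal/mol for the cyclopentyl member; the 4-fluorophenyl member's is the lower by 2.0 kcal/mol. The 4-fluorophenyl member comes to a barrier of 48.2 kcal/mol in free energy, the cyclopentyl member to one of 51.1 kcal/mol: the two lie 2.9 kcal/mol apart, and the 4-fluorophenyl member has the lower barrier. From electronic energy to free energy the 4-fluorophenyl member's barrier moves by +0.3 kcal/mol and the cyclopentyl member's by +1.2 kcal/mol; with its sign, as the cyclopentyl member's barrier less the 4-fluorophenyl member's, the gap reads +2.0 kcal/mol and then +2.9 kcal/mol: a move of 0.9 kcal/mol. Over 257 counted pairs, made of 198 reactions of this class, 0.4 kcal/mol is the median size of a barrier's move and 0.3 kcal/mol that of a gap's; eight of ten gaps move by 0.6 kcal/mol or less; of the 166 pairs whose gap is called in electronic energy, the order in free energy is the same in 153, the reverse in none and too close to call in 13; this pair is one of those counted. For a further pair of this class, the gap in free energy is usually found within 0.6 kcal/mol of the gap in electronic energy; a barrier by itself moves by 0.4 kcal/mol in the median, more than a gap (0.3 kcal/mol) but less than twice as far; none of these numbers says how accurate the harmonic treatment is. Here the gap moves by 0.9 kcal/mol, which is beyond the allowance of 0.6 kcal/mol; and the order stands: the lower barrier is the 4-fluorophenyl member's in electronic energy and in free energy.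

How often such an estimate holds was counted on some computed cases of the class; for further cases it may hold less often.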